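`C[CH2:7][C@@H:9](N)[CH:6]=O`

Before trusting any picture of this fragmentation, list what has to happen. C6-H7 forms. C7-H7 breaks. C9-C6 breaks. C9-C7 rises to a double bond. The whole change is `C[CH2:7][C@@H:9](N)[CH:6]=O>>C/[CH:7]=[CH:9]/N.O=[CH2:6]`.

The starting molecule `C[CH2:7][C@@H:9](N)[CH:6]=O` carries an aldehyde group at C6, which is bonded to C9. C9 also bears the amino group and is bonded to C7, the methylene carbon that holds H7. The products are the enamine `C/[CH:7]=[CH:9]/N` and formaldehyde `O=[CH2:6]`. H7 must therefore travel from C7 to C6, and the aldehyde carbon must let go of C9. The reacting atoms C6, C9, C7 and H7 form a ring of four atoms at the transition state.

That much is bookkeeping. What has to be known beyond it? Where do the atoms stand at the start of the stretch in which the bonds change, and what is the energy there? Where on that stretch does the transition state lie? How high is the barrier? Does the carbon-carbon bond to the aldehyde group change along with the hydrogen transfer, or at another place on the path? And what is left of the old bonds at the product end?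

A number means nothing until its conventions are fixed, and there are two to fix. On the energies, what follows is electronic energy at B3LYP-D3(BJ)/def2-SVP in the gas phase wherever nothing else is named, with each barrier counted from the minimum at the reactant end of the path. On the bonding measures, the bond orders are of Wiberg's kind, in the IAO basis and the charges are IAO charges.

Now to the reactant end, where the thing to look at is the distance between H7 and the aldehyde carbon, beside the two bonds that are still drawn as single bonds. In the calculation, 3% into the stretch of the path in which the bonds change, the electronic energy at B3LYP-D3(BJ)/def2-SVP in the gas phase stands at 24.1 kcal/mol above the minimum at the reactant end of the path; C6-H7 is 1.80 Å long (bond order 0.06), C7-H7 is 1.12 Å long (0.87), C9-C6 is 1.56 Å long (0.93).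

The next thing to know is the position of the top. On this path the transition state lies at 47% of the stretch of the path in which the bonds change. As for its character, judged by how far the bond changes have come, the transition state is central.

How high is it? The saddle point stands for a 70.4 kcal/mol barrier in electronic energy above the minimum at the reactant end of the path at B3LYP-D3(BJ)/def2-SVP in the gas phase. A sceptic asks at once for a second opinion on the same geometry, and the single-point energy yields a 71.8 kcal/mol barrier in electronic energy above the minimum at the reactant end of the path at ωB97M-V/def2-TZVP//B3LYP-D3(BJ)/def2-SVP in the gas phase.

Then the sequence. The hydrogen has one bond to give up and one to make, while the carbon skeleton has one bond to give up. For the new bond to hydrogen set against the skeleton, along the path C9-C6 lags behind C6-H7. For the old bond to hydrogen, along the path C9-C6 lags behind C7-H7. The midpoints can be placed as well: C6-H7 is half changed at 39% of the stretch of the path in which the bonds change, and C9-C6 is half changed at 56% of that stretch. Is there any pause between these events? The computed profile answers that the path has a single stage.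

What remains is the product end. There the points to check are whether the former H7 now belongs to C6, and what still links the formaldehyde carbon to C9. In the computed structure, 99% into the stretch of the path in which the bonds change, the electronic energy at B3LYP-D3(BJ)/def2-SVP in the gas phase stands at 36.8 kcal/mol above the minimum at the reactant end of the path; C6-H7 is 1.11 Å long (bond order 0.89), C7-H7 is 2.20 Å long (0.01), C9-C6 is 2.23 Å long (0.14).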